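In `O=C1C=C(Br)C(=O)[CH:3]=[CH:1]1` the reacting atoms C1 and C3 are joined by a ring double bond, each bears one hydrogen, and each sits next to a ring carbonyl group. The other ring double bond carries the bromine atom and takes no part in this step. The partner `C[C:6](=[O:4])[O:9][OH:10]` holds a chain that runs from the carbonyl oxygen O4 through C6 and O9 to O10, and O10 bears H10.

The products `O=C1C=C(Br)C(=O)[C@@H:3]2[C@H:1]1[O:10]2` and `C[C:6]([OH:4])=[O:9]` tell which bonds must change. O10 ends up bridging the two ring carbons: C1-O10 forms and C3-O10 forms, so a three-membered ring is fused to the six-membered one. C1-C3 drops to a single bond. O10 leaves the peracid: O10-O9 breaks and O10-H10 breaks. The hydrogen is taken up by the former carbonyl oxygen, where H10-O4 forms. Within the acid that remains, O9-C6 rises to a double bond and C6-O4 drops to a single bond, so the two oxygen atoms on C6 exchange their roles.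

The saddle point and the minima on both sides were optimised at B3LYP-D3(BJ)/def2-SVP; every other level enters as a single point on those structures. How high is the barrier of this oxygen transfer, and how does the number differ among the levels applied? As the convention, what follows is electronic energy at B3LYP-D3(BJ)/def2-SVP in the gas phase wherever nothing else is named, with each barrier counted from the separated molecules.

The shifts come before the barriers, starting with the level that keeps the basis set. According to the calculation, in electronic energy in the gas phase, the change from B3LYP-D3(BJ)/def2-SVP to B3LYP/def2-SVP//B3LYP-D3(BJ)/def2-SVP raises the barrier, counted from the separated molecules, by 4.3 kcal/mol. For the next level in the series, in electronic energy in the gas phase, the change from B3LYP-D3(BJ)/def2-SVP to ωB97X-D/def2-SVP//B3LYP-D3(BJ)/def2-SVP raises the barrier, counted from the separated molecules, by 10.2 kcal/mol. With the triple-zeta basis set in its place, in electronic energy in the gas phase, the change from B3LYP-D3(BJ)/def2-SVP to ωB97X-D/def2-TZVP//B3LYP-D3(BJ)/def2-SVP raises the barrier, counted from the separated molecules, by 12.5 kcal/mol.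

The barriers themselves stand in the same order of levels. At the geometry's own level the computed result is a barrier of 17.8 kcal/mol in electronic energy above the separated molecules at B3LYP-D3(BJ)/def2-SVP in the gas phase. The single points then yield a barrier of 22.1 kcal/mol in electronic energy above the separated molecules at B3LYP/def2-SVP//B3LYP-D3(BJ)/def2-SVP in the gas phase. Next comes a barrier of 28.0 kcal/mol in electronic energy above the separated molecules at ωB97X-D/def2-SVP//B3LYP-D3(BJ)/def2-SVP in the gas phase. The series closes with a barrier of 30.2 kcal/mol in electronic energy above the separated molecules at ωB97X-D/def2-TZVP//B3LYP-D3(BJ)/def2-SVP in the gas phase.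

What does the step release between the separate molecules of the two sides? The optimised structures have a -40.3 kcal/mol reaction energy in electronic energy between the separate, relaxed molecules of the two sides at B3LYP-D3(BJ)/def2-SVP in the gas phase. On the same structures there is a -40.2 kcal/mol reaction energy in electronic energy between the separate, relaxed molecules of the two sides at B3LYP/def2-SVP//B3LYP-D3(BJ)/def2-SVP in the gas phase. The third level has a -46.6 kcal/mol reaction energy in electronic energy between the separate, relaxed molecules of the two sides at ωB97X-D/def2-SVP//B3LYP-D3(BJ)/def2-SVP in the gas phase. The fourth level has a -44.2 kcal/mol reaction energy in electronic energy between the separate, relaxed molecules of the two sides at ωB97X-D/def2-TZVP//B3LYP-D3(BJ)/def2-SVP in the gas phase.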